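I start with the groups as drawn: `[CH3:6][OH:8].COC(C[CH:4]=[O:7])OC>>[CH2:6]=[O:8].COC(C[CH2:4][OH:7])OC`. C6 carries H6 and the hydroxyl oxygen O8. O8 carries H8. C4 is a carbonyl carbon, double-bonded to O7. C4 also carries one methylene group, and that methylene group leads on to a carbon with two methoxy groups.

The step drawn here, read from left to right, is an uncatalysed transfer of two hydrogens from an alcohol to a carbonyl group.

I read the changes off the labels. H6 moves from C6 to C4, so H6-C4 forms and H6-C6 breaks. H8 moves from O8 to O7, so H8-O7 forms and O8-H8 breaks. Two bonds form and two break. C6-O8 rises to a double bond. C4-O7 drops to a single bond.

Now for what one would expect from these structures. The forecaster reasoned that the whole shift of electrons would run through one neutral cyclic arrangement, since no catalyst would help. The forecaster judged that a hydride moving between two uncharged carbons would be the demanding event. The step should be roughly thermoneutral and slightly uphill, so the transition state should be central. The forecaster pictured the proton shift between the two oxygens as easy. The path would then run in two stages, with the proton shift ahead of the hydride shift. The forecaster assumed that the hydride would move as one unit. H6-C6 would break as H6-C4 forms, with neither bond earlier.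

I leave the drawing now and go to the calculation. The level is B3LYP-D3(BJ)/def2-SVP in the gas phase and the energies are given in electronic energy, unless something else is named; a barrier is counted from the complex of the two partners. Bond orders are Wiberg bond orders in the IAO basis.

I fix my eye on H6 and H8, and at 26% of the stretch of the path in which the bonds change the electronic energy at B3LYP-D3(BJ)/def2-SVP in the gas phase is 18.6 kcal/mol above the complex of the two partners, with H6-C4 at 1.65 Å (bond order 0.13), H8-O7 at 1.46 Å (0.17), H6-C6 at 1.13 Å (0.81), O8-H8 at 0.99 Å (0.70).

Where does the transition state lie? The transition state comes at 47% of the stretch of the path in which the bonds change. As for its place among the possible positions, the blind forecast that the transition state would be central holds: judged by how far the bond changes have come at the transition state, 51% on average (under 40% early, over 60% late), the transition state is central; the per cent of the stretch says where it lies on the way, which is another measure.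

I compare the four bonds at that saddle point. H6-C4, H8-O7, H6-C6 and O8-H8 are about equally far along at the transition state.

How high is the saddle point? It carries a 36.6 kcal/mol barrier in electronic energy above the complex of the two partners at ωB97M-V/def2-TZVP//B3LYP-D3(BJ)/def2-SVP in the gas phase. Beside it stands a 30.4 kcal/mol barrier in electronic energy above the complex of the two partners at B3LYP-D3(BJ)/def2-SVP in the gas phase. The blind forecast of 33.0 kcal/mol for the barrier in electronic energy above the complex of the two partners at B3LYP-D3(BJ)/def2-SVP in the gas phase lies 2.6 kcal/mol over the calculated value.

I turn to the shape of the whole path. The blind forecast that the path would run in two stages does not hold: along the path the bonds change in one stage. For the pair of bonds that share H6, the forecast that the two bonds would change together along the path is left without a verdict here.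

I go on along the path and look at H6-C4 and O8-H8 once more, and at 49% of the stretch of the path in which the bonds change the electronic energy at B3LYP-D3(BJ)/def2-SVP in the gas phase is 30.1 kcal/mol above the complex of the two partners, with H6-C4 at 1.31 Å (bond order 0.51), H8-O7 at 1.15 Å (0.49), H6-C6 at 1.38 Å (0.42), O8-H8 at 1.24 Å (0.38).

The point at 49% of that stretch is not the path's end: its energy stands 23.9 kcal/mol above the minimum at the product end of the path. The calculation gives a reaction energy of 6.2 kcal/mol in electronic energy between the minima at the two ends of the path at B3LYP-D3(BJ)/def2-SVP in the gas phase.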